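`CC/[C:8]([C:4](=[OH+])[CH:6]=[CH2:5])=[CH:9]\CC`

What does it cost to join the two outer alkene carbons of this cation, C5 and C9?

The step as drawn is `CC/[C:8]([C:4](=[OH+])[CH:6]=[CH2:5])=[CH:9]\CC>>CC[C:8]1=[C:4](O)[CH+:6][CH2:5][C@@H:9]1CC`.

The step drawn here, read from left to right, is a Nazarov cyclisation.

Which bonds change? C5-C9 forms, the one new bond of the step. The product holds a five-membered ring. C5-C6 drops to a single bond, and C8-C9 and the bond from C4 to oxygen drop to single bonds as well, while C4-C8 rises to a double bond.

Which groups sit on the reacting atoms? C5 is a methylene end with two hydrogens. C9 carries one hydrogen and an ethyl group, and C8 carries a second ethyl group. C4 bears the oxygen, which holds the positive charge as drawn on the left; on the right the oxygen is a hydroxyl group and the positive charge is drawn on C6.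

How close must the two ends come at the saddle point? The optimised structure has C5-C9 measuring 2.13 Å at the transition state, and the path ends with C5-C9 measuring 1.54 Å at the product end of the path.

How far has each bond come by then? Charges are IAO charges and bond orders are Wiberg bond orders in the IAO basis, at B3LYP-D3(BJ)/def2-SVP. C5-C9 has made 40% of its change in bond order at the transition state, with a C5-C9 bond order of 0.42. The three neighbouring bonds stand at a C5-C6 bond order of 1.43, a C8-C9 bond order of 1.35 and a C6-C4 bond order of 1.36.

Does either end carbon pick up charge on the way? The path opens with a charge of -0.17 e on C5 at the reactant end of the path and a charge of 0.01 e on C9. Next come a charge of -0.19 e on C5 at the transition state and a charge of -0.03 e on C9.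

Where on the path does this structure lie? The saddle point is central, and the path runs in one stage.

How high is the climb? Barriers are counted from the minimum at the reactant end of the path; unless something else is named they are given in free energy (harmonic, 1 M), in the gas phase, at ωB97M-V/def2-TZVP//B3LYP-D3(BJ)/def2-SVP. The calculation gives a barrier of 14.5 kcal/mol in free energy (harmonic, 1 M) above the minimum at the reactant end of the path at ωB97M-V/def2-TZVP//B3LYP-D3(BJ)/def2-SVP in the gas phase.

And with a continuum around the cation? Going from the gas phase to the SMD (solvation model based on density) continuum model of acetonitrile at B3LYP-D3(BJ)/def2-SVP, in electronic energy, lowers the barrier, counted from the reactant at its lowest located minimum, by 2.6 kcal/mol.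

Where does the step end? The ring closure comes out with a reaction energy of -8.4 kcal/mol in free energy (harmonic, 1 M) between the minima at the two ends of the path at ωB97M-V/def2-TZVP//B3LYP-D3(BJ)/def2-SVP in the gas phase.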